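`Cl[C:4]1=[C:7](c2ccccn2)[O:9][C:2](=[O:8])[C:1]1=[O:3]`

Chlorine sits on C4, a pyridine ring sits on C7 through the carbon next to its nitrogen, and C2 and C1 each carry an oxygen outside the ring, O8 and O3. The reaction as drawn is `Cl[C:4]1=[C:7](c2ccccn2)[O:9][C:2](=[O:8])[C:1]1=[O:3]>>[O+:8]#[C-:2].Cl[C:4]([C:7](c1ccccn1)=[O:9])=[C:1]=[O:3]`. As drawn, from left to right, this step is a loss of carbon monoxide from a furan-2,3-dione to an alpha-oxoketene. The reactant `[O:8]=[C:2]1[O:9][C:7](c2ccccn2)=[C:4](Cl)[C:1]1=[O:3]` is a five-membered ring of C1, C2, O9, C7 and C4, with a drawn double bond between C4 and C7. C2 is the carbonyl carbon of a cyclic ester, bonded to O9 and C1, and C1 is a ketone carbon bonded to C2 and C4. Two molecules stand on the product side. One is carbon monoxide `[C-:2]#[O+:8]`, made of C2 and O8 alone and drawn with a triple bond, a formal negative charge on C2 and a formal positive charge on O8. The other is the open chain `[O:3]=[C:1]=[C:4](Cl)[C:7](=[O:9])c1ccccn1`, in which C1 is the central ketene carbon, doubly bonded to O3 and C4, and C7 is a ketone carbon bearing O9 and the pyridine ring. O9-C2 and C2-C1 break, which opens the ring. No pair of atoms is newly joined. O9-C7 rises to a double bond, C1-C4 rises to a double bond, and C4-C7 drops to a single bond. Each reaction energy is taken between the separate, relaxed molecules of the two sides; the two levels differ in how the energy is computed, not in the structures: the geometries are those of B3LYP-D3(BJ)/def2-SVP; the energies are electronic, in the gas phase. The reaction energy of this step is 24.6 kcal/mol at B3LYP/def2-SVP, 27.8 kcal/mol at B3LYP-D3(BJ)/def2-SVP: a shift of +3.2 kcal/mol. For this class (350 counted steps), the shift has a median of +3.0 kcal/mol, eight of ten from +2.6 kcal/mol to +3.2 kcal/mol; this step, one of those counted, lies at the upper end of that span. Given a further step of the class, the estimate of the reaction energy at B3LYP-D3(BJ)/def2-SVP is the value at B3LYP/def2-SVP plus 3.0 kcal/mol, allowing 0.4 kcal/mol (how far that span reaches from its median); it is the shift's spread that the margin measures: how near either level comes to the true value is another matter. For this step the rule yields 24.6 kcal/mol plus 3.0 kcal/mol, that is 27.6 kcal/mol, against 27.8 kcal/mol at B3LYP-D3(BJ)/def2-SVP, 0.2 kcal/mol away, inside the margin. B3LYP-D3(BJ)/def2-SVP puts this step's reaction energy too high: on the same geometries ωB97M-V/def2-TZVP gives +20.0 kcal/mol.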